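Which bonds have to be made and broken here, named by their atom labels? The reaction as drawn is `FC(F)(F)c1ccc(-c2cc[n:1]cc2)cc1.[CH2:9]1[O:5][O:6]1>>FC(F)(F)c1ccc(-c2cc[n+:1]([O-:5])cc2)cc1.[CH2:9]=[O:6]`. As drawn, from left to right, this step is an oxidation of a pyridine at nitrogen to its N-oxide by a dioxirane.

N1-O5 forms, O5-O6 breaks, and O5-C9 breaks. O5 stands in each of these three bonds.

What does the nitrogen partner look like? In `FC(F)(F)c1ccc(-c2cc[n:1]cc2)cc1`, two six-membered rings are joined by a single bond. One is the pyridine ring, with N1 as its sole nitrogen; the other is a benzene ring. N1 lies between two ring carbons that each carry a hydrogen, and it bears no substituent and no formal charge. The ring carbon opposite N1 bears the benzene ring, and the benzene carbon opposite that junction bears the trifluoromethyl group.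

What does the oxygen partner look like? The dioxirane `[CH2:9]1[O:5][O:6]1` is a three-membered ring of C9, O5 and O6. C9 is a methylene carbon with a single bond to each oxygen, and a single bond joins the two oxygens to each other. No atom of this molecule bears a formal charge.

What is new in the products? In `[O-:5][n+:1]1ccc(-c2ccc(C(F)(F)F)cc2)cc1`, N1 bears O5 and a formal positive charge, while O5 bears a formal negative charge and has N1 as its one neighbour. The three-membered ring is gone: O6-C9 rises to a double bond, and the second product is formaldehyde, `C=O`.

Both barriers start from the separated molecules; B3LYP-D3(BJ)/def2-SVP is the level of geometries, harmonic frequencies and energies alike; the gases are ideal, 1 atm each, 298.15 K; in this class two molecules meet at the saddle point. A Gibbs free energy of activation adds to the electronic barrier the changes in zero-point energy, thermal enthalpy and, times minus the temperature, entropy. A correction of +10.2 kcal/mol leads from this step's barrier of 10.6 kcal/mol in electronic energy to 20.8 kcal/mol in free energy. By itself the entropy term is +10.3 kcal/mol: two molecules that moved freely are one unit at the saddle point, and that motion is now vibration. +11.9 kcal/mol is the median correction over 33 of the class's steps, and +9.9 kcal/mol to +12.5 kcal/mol holds four in five of them; the step told here lies inside that range. The electronic barrier of a further step, raised by 11.9 kcal/mol, estimates the barrier in free energy; the margin, 2.0 kcal/mol, was enough for at least four in five counted steps. On this step the rule predicts 22.5 kcal/mol, the calculation finds 20.8 kcal/mol, 1.7 kcal/mol away, inside the margin.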